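I start with what is drawn. The bromo member is the reaction `c1ccc([N-:9][N+:5]#[CH:4])cc1.C[C:3]#[C:8]Br>>C[c:3]1[cH:4][n:5][n:9](-c2ccccc2)[c:8]1Br`. One partner is `[CH:4]#[N+:5][N-:9]c1ccccc1`. Its terminal carbon C4 is bonded to N5, N5 is bonded to N9, and N9 carries the phenyl group. The other partner is `C[C:3]#[C:8]Br`. Its triple bond joins C3, which bears a methyl group, to C8, which bears bromine. The second member has `C[C:3]#[C:8]C(F)(F)F` as this partner. The one change is the group on C8, now a trifluoromethyl group. Two bonds form, C4-C3 and N9-C8. The varied group therefore sits directly on an atom that takes a new bond. The bromo product is `C[c:3]1[cH:4][n:5][n:9](-c2ccccc2)[c:8]1Br`, a five-membered ring with the group on C8 right beside N9 and its phenyl group.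

What would one expect from these structures? The forecaster reasoned that the trifluoromethyl group would pull electron density away from C8 and lower the accepting orbital of the alkyne. It reasoned that bromine would withdraw as well, but that its lone pairs would push back into the triple bond. The forecaster expected the trifluoromethyl alkyne to bend more easily too. The forecaster concluded that the trifluoromethyl member should have the lower barrier, and it guessed the size of the gap.

The level is ωB97M-V/def2-TZVP//B3LYP-D3(BJ)/def2-SVP in the gas phase, the energies are given in electronic energy and a barrier is counted from the separated molecules, unless something else is named. The blind forecast that the trifluoromethyl member would have the lower barrier holds: the barrier in electronic energy above the separated molecules at ωB97M-V/def2-TZVP//B3LYP-D3(BJ)/def2-SVP in the gas phase for the trifluoromethyl member, 8.0 kcal/mol, is lower than that for the bromo member, 10.9 kcal/mol. On the size of the gap, the blind forecast of 2.0 kcal/mol for the gap by which the trifluoromethyl member would lie below the other, both barriers taken in electronic energy above the separated molecules at ωB97M-V/def2-TZVP//B3LYP-D3(BJ)/def2-SVP in the gas phase, came out 0.9 kcal/mol too small, which counts as a hit.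

Set out from the bromo side, the barrier in electronic energy above the separated molecules at ωB97M-V/def2-TZVP//B3LYP-D3(BJ)/def2-SVP in the gas phase of the bromo member lies 2.9 kcal/mol above that of the trifluoromethyl member. A second pair of barriers stands beside these: the barrier in electronic energy above the separated molecules at B3LYP-D3(BJ)/def2-SVP in the gas phase for the trifluoromethyl member, 3.9 kcal/mol, is lower than that for the bromo member, 7.3 kcal/mol.

I turn to the transition states. I fix the terms for that: by bond order is meant the Wiberg bond order in the IAO basis, by charge the IAO charge, at B3LYP-D3(BJ)/def2-SVP. The change sits on C8. I take N9-C8 now. N9-C8 at the transition state of the trifluoromethyl member, 2.48 Å, is shorter than that bond at the transition state of the bromo member, 2.53 Å. Then C4-C3, and then the atoms at the ends of the new bonds. The two members are about the same in the C4-C3 distance, the charge on C4 and the charge on N9, all at the transition state.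

Are the two new bonds in balance? At the transition state of the bromo member, C4-C3 and N9-C8 are about equally far along. C4-C3 and N9-C8 are about equally far along at the transition state of the trifluoromethyl member. I place each saddle point on the path. The transition state is early in both members. Where the step ends comes next. The reaction energy in electronic energy between the separate, relaxed molecules of the two sides at ωB97M-V/def2-TZVP//B3LYP-D3(BJ)/def2-SVP in the gas phase for the trifluoromethyl member, -107.9 kcal/mol, is higher than that for the bromo member, -110.0 kcal/mol.

Back to the triple bond. C8 carries the group. The charge on C8 at the transition state of the trifluoromethyl member, -0.13 e, is more positive than that at the transition state of the bromo member, -0.21 e. C3 is the other end of that triple bond. The charge on C3 at the transition state of the trifluoromethyl member, 0.01 e, is more positive than that at the transition state of the bromo member, -0.05 e.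

Does the charge on C3 go along with the barrier here?

In this pair the lower barrier in electronic energy above the separated molecules at ωB97M-V/def2-TZVP//B3LYP-D3(BJ)/def2-SVP in the gas phase goes with the more positive charge on C3 at the transition state.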